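Which bonds have to be made and broken in `O=[C:1]=[CH2:9].CC(C)(C)[CH:7]=[C:3]=O>>CC(C)(C)[C@H:7]1[C:1](=O)[CH2:9][C:3]1=O`, and how high is its barrier?

C9-C3 forms, C1-C7 forms, C9-C1 drops to a single bond and C7-C3 drops to a single bond: two bonds are made and none breaks. As drawn, from left to right, this step is a [2+2] cycloaddition of two ketenes to a cyclobutane-1,3-dione.

Take the two molecules one at a time. One partner, `O=[C:1]=[CH2:9]`, is the plain ketene: an oxygen, then C1, then C9, joined in a chain by two double bonds. C1 bears its oxygen and C9 and nothing else, and C9 is a methylene end with two hydrogens. The other partner, `CC(C)(C)[CH:7]=[C:3]=O`, is built on the chain of oxygen, C3 and C7. C3 bears its oxygen and C7 and nothing else, and C7 carries one hydrogen and a tert-butyl group, the one substituent in the whole step.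

Each partner therefore brings one carbon that carries oxygen and one carbon that carries hydrogen, and each new bond joins one of each kind across the two molecules: the methylene end C9 bonds to C3, and the substituted end C7 bonds to C1. No hydrogen moves, and the tert-butyl group stays on C7.

The product, `CC(C)(C)[CH:7]1[C:1](=O)[CH2:9][C:3]1=O`, has a new four-membered ring of C7, C1, C9 and C3. C1 and C3 are now ketone carbons, each with its oxygen, C9 is a ring methylene between them, and C7 is a ring carbon bearing hydrogen and the tert-butyl group.

The geometries come from B3LYP-D3(BJ)/def2-SVP; the barriers, electronic energies in the gas phase, count from the separated molecules. Between B3LYP-D3(BJ)/def2-SVP and ωB97M-V/def2-TZVP this step's barrier moves by +4.4 kcal/mol: from 16.1 kcal/mol to 20.5 kcal/mol. The class's own record, 99 steps computed alike: a median move of +4.6 kcal/mol, eight of ten from +3.6 kcal/mol to +5.9 kcal/mol: this step lies inside that span. In eight of ten or more of these steps the class's median, added to the barrier at B3LYP-D3(BJ)/def2-SVP, gave the barrier at ωB97M-V/def2-TZVP to within 1.3 kcal/mol: on a next step of the class computed alike allow for that much. This step's own sum, 20.7 kcal/mol, misses its barrier at ωB97M-V/def2-TZVP by 0.2 kcal/mol: within the allowance; without the median added the miss is 4.4 kcal/mol; this step is one of the 99 steps counted.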